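At the reactant end there are two separate molecules and every bond is still as drawn. One is `[H]/[N:9]=[NH+:5]\[C-:7](C)O`: a carbon, C7, drawn with a negative charge and carrying a methyl and a hydroxyl group, bonded to a protonated nitrogen, N5, which is doubly bonded to the terminal nitrogen N9. The other is ethane, `C[CH3:2]`. The product is `C[C:7](O)([NH:5][NH2:9])[CH2:2]C`, a single molecule in which the ethyl group sits on C7 and the nitrogen chain has become a hydrazine unit.

Comparing the two ends tells which bonds have to change. C2-H2 breaks in the ethane. N9-H2 forms at the terminal nitrogen, and C7-C2 forms at the carbon two atoms along the chain from it. Ethane is thus split across the two ends of the carbon-nitrogen-nitrogen unit, the hydrogen going to one end and the ethyl carbon to the other.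

That leaves several things open. How high is the climb for cutting an ordinary alkane carbon-hydrogen bond in this way? Where on the path does the top lie? Does the hydrogen leave C2 as it arrives at N9, or is there a gap between the two events?

Two conventions are needed for what comes next. On energies: unless something else is named, an energy here is an electronic energy at B3LYP-D3(BJ)/def2-SVP in the gas phase, and a barrier is counted from the complex of the two partners. On the bonds: by bond order is meant the Wiberg bond order in the IAO basis.

The place to begin looking is the start of the stretch, with attention on the distance between H2 and N9 and on the gap between the two carbons. In the calculation, 2% into the stretch of the path in which the bonds change, the electronic energy at B3LYP-D3(BJ)/def2-SVP in the gas phase stands at 13.0 kcal/mol above the complex of the two partners; C7-C2 is 2.80 Å long (bond order 0.02), N9-H2 is 1.83 Å long (0.08), C2-H2 is 1.09 Å long (0.88).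

Next comes the question of the top of the path. As for its position, the transition state comes at 34% of the stretch of the path in which the bonds change. The climb to it comes out as a barrier of 36.7 kcal/mol in electronic energy above the complex of the two partners at B3LYP-D3(BJ)/def2-SVP in the gas phase. A single-point energy on the same geometries gives a barrier of 37.9 kcal/mol in electronic energy above the complex of the two partners at ωB97M-V/def2-TZVP//B3LYP-D3(BJ)/def2-SVP in the gas phase.

Then there is the hydrogen itself, which has one bond to give up and one to make. The computed bond orders settle how these two are timed: along the path N9-H2 and C2-H2 change together.

What remains is the product end of the stretch. The things to look at there are how close C2 has come to C7, whether H2 has settled on N9, and where the energy stands relative to the starting complex. The computed path shows that 98% into the stretch of the path in which the bonds change, the electronic energy at B3LYP-D3(BJ)/def2-SVP in the gas phase stands at 1.4 kcal/mol below the complex of the two partners; C7-C2 is 1.92 Å long (bond order 0.84), N9-H2 is 1.02 Å long (0.90), C2-H2 is 2.17 Å long (0.02).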